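For the step `CC(C)(C)O/[CH:2]=[CH:7]/[CH2:9][N:3]=[N+:6]=[N-:8]>>CC(C)(C)O[C@H:2]([CH:7]=[CH2:9])[N:8]=[N+:6]=[N-:3]`, which bonds change between which atoms, what barrier do two kinds of calculation give on one set of geometries, where does this step stand among its class, and what is to be allowed for on a next step of that class?

N8-C2 has to form and N3-C9 has to break. The step drawn here, read from left to right, is a [3,3]-sigmatropic shift of an allylic azide (Winstein rearrangement).

The reactant is built on a chain of three carbons, C2, C7 and C9. C2 carries one hydrogen and the oxygen of a tert-butoxy group. C7 carries one hydrogen, and C7-C2 is the double bond of the chain, with the oxygen and C9 drawn trans across it. C9 is a methylene carbon and bears the azide through N3. The azide runs N3, N6, N8: N3 is the atom bonded to carbon, N6 is the central atom with the formal positive charge, and N8 is the outer atom with the formal negative charge. The six atoms N3, N6, N8, C2, C7 and C9 carry every change of the step, and the tert-butoxy group stays on C2 on both sides of the arrow.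

Along the carbon chain, C9-C7 rises to a double bond and C7-C2 drops to a single bond. The azide chain is drawn with two double bonds on each side of the arrow. In the product, C2 bears four different groups and is a stereocentre: hydrogen, the tert-butoxy oxygen, the azide through the new bond to N8, and a vinyl group made up of C7 and C9. N3 is now the outer atom with the formal negative charge.

Geometries from B3LYP-D3(BJ)/def2-SVP; on them electronic energies in the gas phase, barriers from the reactant at its lowest located minimum. This step's barrier reads 19.9 kcal/mol at B3LYP-D3(BJ)/def2-SVP and 23.4 kcal/mol at ωB97M-V/def2-TZVP, a move by +3.5 kcal/mol. For that change the class's median is +2.5 kcal/mol over 54 steps computed alike; eight of ten lie between +2.2 kcal/mol and +3.3 kcal/mol; this step lies over the upper end of that span. For a next step of this class computed alike: add the class's median to the barrier at B3LYP-D3(BJ)/def2-SVP and allow for 0.8 kcal/mol: in eight of ten or more of these steps the sum lay that near the barrier at ωB97M-V/def2-TZVP. For this step the sum is 22.4 kcal/mol and the barrier at ωB97M-V/def2-TZVP 23.4 kcal/mol: 1.0 kcal/mol apart, outside the allowance; with nothing added the two barriers lie 3.5 kcal/mol apart; this step is itself among the 54 steps counted.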